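What can be read off the drawn structures before any number is asked for? The methyl member is `C[CH:7](C)[C:2](=O)/[CH:1]=[CH:4]/N>>C[CH:7](C)[C@@H:4](N)[CH:1]=[C:2]=O`, the hydrogen member `C[CH2:7][C:2](=O)/[CH:1]=[CH:4]/N>>C[CH2:7][C@@H:4](N)[CH:1]=[C:2]=O`. In each reactant C7 is bonded to the carbonyl carbon C2, which is bonded to C1, and C1 is double-bonded to C4, the carbon that bears the amino group. In each product C7 sits on C4, and C2 belongs to a ketene group. C7-C2 breaks and C7-C4 forms, and the four reacting atoms make a ring at the transition state. The one change between the members sits on C7 itself, an atom that gives up one bond and takes on another. In the methyl member C7 carries two methyl groups and one hydrogen. In the hydrogen member it carries one methyl group and two hydrogens.

What would one make of this without a calculation? The forecaster pictured the migrating carbon as bound partly to both ends at the transition state, and it reasoned that such a carbon would be electron-deficient. It reasoned that alkyl groups on that carbon should feed electron density into it, so the doubly methylated carbon should be stabilised more. It thought that the added size of the group would work against this, but it judged that the electronic effect would prevail.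

What has to be fixed before an energy can be quoted? Here the level is B3LYP-D3/TZVP in the gas phase and the energies are given in electronic energy, unless something else is named; a barrier is counted from the reactant as the data set optimised it on its own. The energies are the RGD1 data set's own, at B3LYP-D3/TZVP; the set assigned each saddle point to its reaction with a trained classifier and reports no path followed from any of them at a DFT level; bond orders and charges are ours, at B3LYP-D3(BJ)/def2-SVP on the data set's geometries.

How high are the two barriers? On that question, the blind forecast that the methyl member would have the lower barrier does not hold: the barrier in electronic energy at B3LYP-D3/TZVP in the gas phase (above the reactant as the data set optimised it on its own) for the hydrogen member, 73.1 kcal/mol, and that for the methyl member, 73.4 kcal/mol, are about the same. For the gap itself, the calculation gives that the barrier in electronic energy at B3LYP-D3/TZVP in the gas phase (above the reactant as the data set optimised it on its own) of the methyl member and that of the hydrogen member lie 0.3 kcal/mol apart, which counts as about the same.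

What sits on the atom that was changed? For what follows, bond orders are Wiberg bond orders in the IAO basis and charges are IAO charges, at B3LYP-D3(BJ)/def2-SVP on the data set's geometries. On C7 the calculation finds that the charge on C7 at the transition state of the hydrogen member, -0.39 e, is more negative than that at the transition state of the methyl member, -0.22 e. And the remaining reacting atoms, and the two bonds to C7? There the calculation finds that the two members are about the same in the mean share of their change in bond order that the two forming and breaking bonds have made, the charge on C2, the charge on C4 and the synchronicity, all at the transition state. On where the saddle point lies between the two sides, the transition state is central in both members.

What is left to ask is the energy of the ketene product against the reactant, and the calculation gives that the reaction energy in electronic energy at B3LYP-D3/TZVP in the gas phase (between the molecules of the two sides, each as the data set optimised it on its own) for the hydrogen member, 17.6 kcal/mol, and that for the methyl member, 17.7 kcal/mol, are about the same.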